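Which bonds change in the step `C[C:9](=O)[CH2:1][N:3]=[O:4]>>C[C:9](=O)[N+:3]([O-:4])=[CH2:1]`, and what barrier does it carry?

As drawn, the reactant `C[C:9](=O)[CH2:1][N:3]=[O:4]` is a ketone whose methylene carbon C1 stands between two groups: the acetyl group, joined through its carbonyl carbon C9, which also bears the methyl group, and the nitroso group, with N3 on C1 and O4 doubly bonded to N3. The steps classed with this one are steps that start from one molecule, taken from a public data set and computed anew; they share one pattern of bonds with it: a carbon-nitrogen bond forms, a carbon-carbon bond breaks, a carbon-nitrogen single bond becomes a double bond and a nitrogen-oxygen double bond becomes a single bond. The sorting looks at the changing bonds and at which of them share an atom, at nothing beyond in the molecule; the members hold up to 8 non-hydrogen atoms.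

In this step the carbon-nitrogen bond that forms is C9-N3, and the carbon-carbon bond that breaks is C1-C9. C1-N3 rises to a double bond, and N3-O4 drops to a single bond. At the saddle point C1, N3 and C9 form a ring of three atoms, and O4 lies outside it. The product `[CH2:1]=[N+:3]([O-:4])[C:9](C)=O` is a nitrone: N3 now bears the acetyl group, a double bond to C1 and a single bond to O4, with a formal positive charge on N3 and a formal negative charge on O4, and C1 is a methylene end bonded to N3 alone.

In this class one molecule passes through the saddle point; level, geometries and harmonic frequencies: B3LYP-D3(BJ)/def2-SVP, gas phase; both barriers count from the minimum at the reactant end of the path. The energy that vibrations keep at absolute zero, the zero-point energy, differs between starting point and saddle point: that difference is added to the electronic barrier. This step's barrier is 32.1 kcal/mol in electronic energy and 31.2 kcal/mol with zero-point energy: a correction of -0.9 kcal/mol. 31 steps counted for the class: a median correction of -1.7 kcal/mol, four in five between -2.4 kcal/mol and -1.0 kcal/mol; this step's correction lies over that range. The rule to carry over: electronic barrier less 1.7 kcal/mol gives the barrier with zero-point energy, within 0.7 kcal/mol for at least four in five counted steps. Tried on this step: 32.1 kcal/mol with 1.7 kcal/mol taken off comes to 30.4 kcal/mol; the calculation gives 31.2 kcal/mol: 0.8 kcal/mol off, outside the margin.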